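`COc1ccc([C@:3]2(C)[CH:4]=[CH:5][CH2:2][S:6]2(=O)=O)cc1>>COc1ccc(/[C:3](C)=[CH:4]/[CH:5]=[CH2:2])cc1.O=[S:6]=O`

`CC(C)C[C@@:3]1(C)[CH:4]=[CH:5][CH2:2][S:6]1(=O)=O>>CC(C)C/[C:3](C)=[CH:4]/[CH:5]=[CH2:2].O=[S:6]=O`

The pair shown is made of two reactions of a single class: from left to right as drawn, a cheletropic loss of sulfur dioxide from a 3-sulfolene to a diene each time.

The 4-methoxyphenyl member and the isobutyl member share one reacting core. On the left-hand side of each stands a single molecule with a five-membered ring of C2, C3, C4, C5 and S6: S6 carries two oxygen atoms, C4 and C5 are joined by a double bond, C2 is a methylene carbon, and C3 carries a methyl group. On the right-hand side of each stand two molecules: an open-chain diene with the carbon sequence C3, C4, C5, C2, and sulfur dioxide, which holds S6 and its two oxygen atoms. C3-S6 breaks and C2-S6 breaks, and the ring is gone. C3-C4 rises to a double bond, C5-C2 rises to a double bond, and C4-C5 drops to a single bond. The one group that is changed stands on C3, an atom whose bonds change. In the 4-methoxyphenyl member it is a 4-methoxyphenyl group, attached through a carbon of its benzene ring; in the isobutyl member it is an isobutyl group, attached through its methylene carbon. On the left-hand side this group sits on the ring carbon next to S6; on the right-hand side it sits on the diene's terminal carbon C3, which is double-bonded to C4. The remaining atoms of the group lie further off.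

The reaction energies compared are electronic ones, from the single level B3LYP-D3(BJ)/def2-SVP; the four numbers rest on the structures optimised in the gas phase; lower means further towards the negative; at 1.0 kcal/mol or less apart, two reaction energies are too close to call; one definition serves both members: right-hand side less left-hand side, taken between the separate, relaxed molecules of the two sides.

The 4-methoxyphenyl member's reaction energy in the gas phase amounts to 6.6 kcal/mol, the isobutyl member's to 9.6 kcal/mol; the difference comes to 3.0 kcal/mol, and the lower value belongs to the 4-methoxyphenyl member.

In a conductor-like polarizable continuum model of toluene, 7.9 kcal/mol is computed as the reaction energy of the 4-methoxyphenyl member, 10.9 kcal/mol as that of the isobutyl member; the difference comes to 3.0 kcal/mol, and the lower value belongs to the 4-methoxyphenyl member.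

The isobutyl member's reaction energy less the 4-methoxyphenyl member's equals the energy of an exchange on paper, in which the isobutyl member's reaction runs forwards and the 4-methoxyphenyl member's backwards.

From the gas phase to the conductor-like model of toluene, +1.3 kcal/mol is the shift of the 4-methoxyphenyl member's reaction energy and +1.3 kcal/mol that of the isobutyl member's; the difference is +3.0 kcal/mol both times: unchanged to the tenth.

From 285 reactions of this class 365 pairs were formed and counted: the median shift of a reaction energy is 1.7 kcal/mol in size, the median change of a difference 0.2 kcal/mol; eight in ten differences change by 0.5 kcal/mol or less; of 269 pairs with a lower member in the gas phase, that member is still the lower in the conductor-like model of toluene in 262, the other one in none, and the call is too close in 7; this pair is part of that count.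

Looking ahead to the next pair of this class, estimate the difference in the conductor-like model of toluene by the one in the gas phase; eight times out of ten the two lie within 0.5 kcal/mol; the lower member stays the lower in 262 of 269 pairs that can be ranked; the 0.2 kcal/mol of a difference compares with 1.7 kcal/mol for a reaction energy on its own: at least double; whether the continuum model is right in itself, these counts do not say.

The rule holds exactly here: the difference is the same to the tenth at both settings; the ranking is the same both times: the 4-methoxyphenyl member lies lower in the gas phase and in the conductor-like model of toluene.

How often such an estimate holds was counted on some computed cases of the class; for further cases it may hold less often.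

On the same geometries the more reliable ωB97M-V/def2-TZVP gives gas-phase reaction energies of +14.8 kcal/mol for the 4-methoxyphenyl member and +15.9 kcal/mol for the isobutyl member.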